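The forecaster could see the two reactants, the product, the list of bonds that change and the method to be used; it could see no length, no bond order and no energy of the calculation. The reactants are `C[CH-:8]/[NH+:7]=[N:5]\O` and `C[CH2:3]C`, and the product is the single molecule `C[CH:8]([NH:7][NH:5]O)[CH:3](C)C`. In the first reactant C8 carries a formal negative charge and a methyl group, N7 carries a formal positive charge, and N5 carries the hydroxyl group. In the second reactant C3 is the middle carbon, bonded to two methyl groups and to H3. Between reactants and product, C8-C3 forms, N5-H3 forms and C3-H3 breaks. At the transition state the reacting atoms form a ring of five atoms.

The forecaster reasoned that the bond from carbon to hydrogen in the alkane should be strong and unpolarised, so that it expected H3 to be stretched a good deal before N5 could take it. It reasoned that C8 would have to approach a carbon flanked by two methyl groups. The forecaster thought that the methyl group on C8 would take something from the nucleophilic character of that carbon, and it thought that the hydroxyl group on N5 would draw electron density away from the nitrogen receiving the hydrogen. The forecaster judged that neither terminus would be ideally prepared, and it expected the barrier to be high accordingly. The forecaster argued that the energy of the reaction should be negative, since two new bonds would replace one old bond and the charge separation would be quenched, and it concluded that this should keep the transition state from being late. The forecaster pictured the new carbon-carbon contact as beyond a full bond. It pictured the transferring hydrogen roughly between its two partners. The forecaster judged the transition state to be central.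

The energies are electronic energies at B3LYP-D3/TZVP in the gas phase, each side as the set optimised it, each molecule on its own: the energies and the saddle point come from the RGD1 data set, which assigned the saddle point to this reaction with a trained classifier and reports no path followed from it at a DFT level. Ours are the bond orders (Wiberg, IAO basis) and the IAO charges, at B3LYP-D3(BJ)/def2-SVP on the set's geometries.

The geometry of the saddle point comes before the energies. The optimised structure has a C8-C3 distance of 2.45 Å at the transition state. The forecast of 2.20 Å for C8-C3 is 0.25 Å shorter than the calculated value. For the hydrogen and its acceptor the same structure shows an N5-H3 distance of 1.27 Å. Concerning that second contact, the forecast of 1.35 Å for N5-H3 is 0.08 Å longer than the calculated value and counts as a hit. The bond being given up stands at a C3-H3 distance of 1.43 Å.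

The bond orders address how far each bond has changed in this one picture. The computed values include a C8-C3 bond order of 0.35 and an N5-H3 bond order of 0.50, and beside them stands a C3-H3 bond order of 0.42. As shares of the whole change, C8-C3 has made 37% of its change in bond order, and N5-H3 has made 56% of its change in bond order. C3-H3 has made 56% of its change in bond order. The three forming and breaking bonds have made 49% of their change in bond order on average. On the look of the transition state, the blind forecast that the transition state would be central holds: the saddle point is central.

The energies remain. The calculation finds a reaction energy of -27.3 kcal/mol. The way back has a reverse barrier of 71.0 kcal/mol above the product. In the forward direction there is a 43.8 kcal/mol barrier above the separate reactants. The blind forecast of 35.0 kcal/mol for the barrier lies 8.8 kcal/mol under the calculated value.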